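Let us start with what stands on the board. Our reactant is `[H]/N=[C:4](\[N:8]=[N:7]\[H])[C:6](C)=[NH:2]`. C6 carries a methyl group and the imine nitrogen N2, and N2 carries H2. C6 is joined to C4, which bears an imino group outside the chain and the azo unit made of N8 and N7; N7 is the terminal nitrogen and has a hydrogen of its own. Going round from H2 through N2, C6, C4, N8 and N7 we count six atoms, and that is the ring of reacting atoms at the transition state. The products are `C[C:6]#[N:2]` and `N=[C:4]=[N:8][NH2:7]`. Reading the two sides against each other, N7-H2 forms, N2-H2 breaks and C4-C6 breaks. In the drawing the imine of C6 and N2 becomes the triple bond of the nitrile, C4-N8 becomes a double bond, and the azo double bond becomes a single one.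

What would we say from the structures alone? A forecaster who saw only the drawings reasoned that this is a fragmentation with a hydrogen in flight across a cyclic array. The forecaster argued that the strong bonds of the two products and the weak azo linkage should place the barrier on the lower side of its range for such reactions. It reasoned that the azo nitrogen should accept the hydrogen easily. The forecaster expected the N-H bond at N2 to stretch first and the new one at N7 to form as the hydrogen crosses. The rupture between the two carbons was expected to come afterwards, so that the path would show two stages through a single saddle. The saddle itself should sit midway, with the hydrogen shared between the two nitrogens.

Now we walk the path. Two conventions before anything else: barriers are counted from the minimum at the reactant end of the path; unless something else is named they are given in electronic energy, in the gas phase, at B3LYP-D3(BJ)/def2-SVP. And the bond orders are of Wiberg's kind, in the IAO basis.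

We stop on the climb and look at where H2 stands between its two nitrogens, and at the bond between the carbons: at 25% of the stretch of the path in which the bonds change the electronic energy at B3LYP-D3(BJ)/def2-SVP in the gas phase is 17.1 kcal/mol above the minimum at the reactant end of the path, with N7-H2 at 1.46 Å (bond order 0.23), N2-H2 at 1.09 Å (0.68), C4-C6 at 1.65 Å (0.80).

Where does the top lie? In the calculation the transition state comes at 44% of the stretch of the path in which the bonds change. The climb to it comes out as a barrier in electronic energy above the minimum at the reactant end of the path at B3LYP-D3(BJ)/def2-SVP in the gas phase that comes to 26.5 kcal/mol. Beside it we write the single-point value on the same geometry, a barrier in electronic energy above the minimum at the reactant end of the path at ωB97M-V/def2-TZVP//B3LYP-D3(BJ)/def2-SVP in the gas phase that comes to 35.6 kcal/mol. On the height, the blind forecast of 33.0 kcal/mol for the barrier in electronic energy above the minimum at the reactant end of the path at B3LYP-D3(BJ)/def2-SVP in the gas phase came out 6.5 kcal/mol too high.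

Next we look just beyond the top, again at the hydrogen and at the carbon pair: at 49% of the stretch of the path in which the bonds change the electronic energy at B3LYP-D3(BJ)/def2-SVP in the gas phase is 26.3 kcal/mol above the minimum at the reactant end of the path, with N7-H2 at 1.08 Å (bond order 0.71), N2-H2 at 1.58 Å (0.19), C4-C6 at 1.85 Å (0.49).

Do the bonds change as one, or in sequence? For the hydrogen and the carbon skeleton the computed path is clear: along the path N7-H2 changes before C4-C6. Likewise along the path C4-C6 lags behind N2-H2. For the two bonds to H2, the blind forecast that N2-H2 would change before N7-H2 along the path stays open: the calculation does not settle it. The forecast that the path would run in two stages does not hold: the path runs in one stage. As for the place of the saddle, the forecast that the transition state would be central does not hold: judged by how far the bond changes have come, the transition state is late.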